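The bonds to be made and broken in this step stand in the atom labels of `C/[CH:5]=[N:2]/O.C=[C:8](C)[NH2:4]>>C=[C:8](C)[N:2](O)[C@H:5](C)[NH2:4]`. What is called its class here: steps of two public data sets, computed anew, whose bonds form, break and change in order between the same elements and in the same pattern as this one's.

What are the two molecules? One is the oxime of acetaldehyde, `C/[CH:5]=[N:2]/O`. Its carbon C5 carries a methyl group and one hydrogen and is double-bonded to N2, and N2 carries a hydroxyl group. As drawn, the methyl group and the hydroxyl group lie on opposite sides of that double bond. The other is the primary enamine `C=[C:8](C)[NH2:4]`. Its carbon C8 carries a methyl group, a methylene end joined by a double bond, and the amino nitrogen N4 with its two hydrogens.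

Which bonds change? Two bonds form, N4-C5 and C8-N2. One bond breaks, C8-N4. C5-N2 drops to a single bond. The amino group passes from C8 to C5, and N2 takes its place on C8.

What stays as it is? The double bond to the methylene end stands on both sides of the arrow, as do both methyl groups and the hydroxyl group. No hydrogen changes its atom.

Which atoms react? At the saddle point, N4, C5, N2 and C8 form a ring of four atoms.

What is new in the product? In `C=[C:8](C)[N:2](O)[C@H:5](C)[NH2:4]`, N2 carries the hydroxyl group, C5 and C8, each by a single bond. C5 carries the amino group beside its methyl group and its hydrogen, and it is a stereocentre, drawn in one configuration.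

On geometries from B3LYP-D3(BJ)/def2-SVP throughout: electronic energies in the gas phase, with barriers from the separated molecules. Between M06-2X/def2-TZVP and ωB97M-V/def2-TZVP this step's barrier moves by -1.1 kcal/mol: from 57.7 kcal/mol to 56.6 kcal/mol. Over 106 steps of the class, computed alike, that change has a median of -0.8 kcal/mol; its middle eight tenths run from -1.7 kcal/mol to 0.0 kcal/mol: this step lies inside that span. For a next step of this class computed alike: add the class's median to the barrier at M06-2X/def2-TZVP and allow for 0.9 kcal/mol: in eight of ten or more of these steps the sum lay that near the barrier at ωB97M-V/def2-TZVP. On this step itself 57.7 kcal/mol with the median added gives 56.9 kcal/mol, 0.3 kcal/mol from the 56.6 kcal/mol at ωB97M-V/def2-TZVP: within that allowance; without the median added the miss is 1.1 kcal/mol; this step is itself among the 106 steps counted.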